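`CCOC(=O)[C:8]1=[CH:3][CH:5]=[CH:9][C@@:6]1(C)[C:2](=O)OC`

C2-C8 has to form and C2-C6 has to break in `CCOC(=O)[C:8]1=[CH:3][CH:5]=[CH:9][C@@:6]1(C)[C:2](=O)OC>>CCOC(=O)[C@:8]1([C:2](=O)OC)[CH:3]=[CH:5][CH:9]=[C:6]1C`.

Which group do these two bonds carry across the ring? C2 is the carbonyl carbon of the methyl ester group. In the reactant that group stands on C6, the ring carbon that also bears the methyl group. In the product it stands on C8, the ring carbon that bears the ethyl ester group. The group arrives whole, with its carbonyl oxygen and its methoxy oxygen still in place. The ethyl ester group stays on C8 and the methyl group stays on C6.

How far apart are the two ring positions? The ring has five carbon atoms, C8, C3, C5, C9 and C6 in order around it, and it closes between C6 and C8. These two carbons are direct neighbours, so the ester group passes to the adjacent ring atom.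

What becomes of the double bonds? The ring holds two double bonds on both sides of the reaction, but they stand in different places. The reactant has them between C8 and C3 and between C5 and C9. The product has them between C3 and C5 and between C9 and C6. C3, C5 and C9 each keep their hydrogen.

Which ring carbon carries four single bonds? In the reactant it is C6, bonded to C8, C9, C2 and the methyl carbon. In the product it is C8, bonded to C3, C6, C2 and the carbonyl carbon of the ethyl ester group. The stereocentre of the reactant stands at C6, and that of the product stands at C8, which bears two different ester groups.

How high is the barrier for this step?

Energies are electronic, at B3LYP-D3(BJ)/def2-SVP; the barrier is counted from the minimum at the reactant end of the path; each number in a solvent rests on single points at the gas-phase geometries and is set against the gas phase; 0.5 kcal/mol or less counts as about the same.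

For this step the calculation finds a barrier of 31.9 kcal/mol in the gas phase.

The conductor-like model raises the barrier by 0.2 kcal/mol in acetonitrile and leaves it unchanged to the tenth of a kcal/mol in toluene: both count as about the same as in the gas phase.

SMD lowers the barrier by 0.1 kcal/mol in acetonitrile and lowers it by 0.1 kcal/mol in toluene: both count as about the same as in the gas phase.

Which of the two continuum models is used, the conductor-like one or SMD, moves the barrier by no more than 0.5 kcal/mol for either solvent.

Charges are IAO charges.

The labelled atoms as drawn are the ring carbons C3, C5, C6, C8 and C9 and the carbonyl carbon C2 of the methyl ester group; at them C2-C8 forms, C2-C6 breaks, C6-C9 rises to a double bond, C3-C5 rises to a double bond, C8-C3 drops to a single bond and C5-C9 drops to a single bond.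

The labelled atoms bear about as much charge, whatever its sign, at the transition state as at the reactant end of the path.

Of every 100 steps computed alike whose labelled atoms bear about as much charge, signs aside, at the transition state, acetonitrile in the conductor-like model lowers the barrier in 46, leaves it about the same in 36 and raises it in 18: this step is one of the 36 with about the same barrier; in SMD acetonitrile leaves this step's barrier about the same.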